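`N#C/[CH:1]=[CH:4]/Cl.FC(F)(F)[C:10](=[O:2])[O:3][OH:9]>>N#C[C@@H:1]1[C@@H:4](Cl)[O:9]1.FC(F)(F)[C:10]([OH:2])=[O:3]`

`N#C/[CH:1]=[CH:4]/C(F)(F)F.FC(F)(F)[C:10](=[O:2])[O:3][OH:9]>>N#C[C@@H:1]1[C@@H:4](C(F)(F)F)[O:9]1.FC(F)(F)[C:10]([OH:2])=[O:3]`

Each of the two reactions drawn here, read from left to right, is an epoxidation of an alkene by a peracid (the Prilezhaev reaction).

Same in both: the oxidant is the peracid `[O:2]=[C:10]([O:3][OH:9])C(F)(F)F`, trifluoroperacetic acid, and the alkene carries a cyano group on C1. Peracid labels, for my own use: C10 carries the carbonyl oxygen O2 and the peroxy oxygen O3, O3 is joined to O9, and O9 holds H9. The bond changes are shared as well. C1-O9 and C4-O9 form, and C1-C4 drops to a single bond. O9-O3 breaks. O9-H9 breaks and H9-O2 forms, so the hydrogen ends up on the old carbonyl oxygen. Inside the acid part, O3-C10 rises to a double bond and C10-O2 drops to a single bond.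

Now the one change. The chloro member's alkene `N#C/[CH:1]=[CH:4]/Cl` has a chlorine on C4; the trifluoromethyl member's alkene `N#C/[CH:1]=[CH:4]/C(F)(F)F` has a trifluoromethyl group there, joined through its own carbon. In each member the group stands directly on an atom that gains a bond, and it stays on C4 in the product. Don't mix it up with the trifluoromethyl group on C10 of the peracid, which is present in both members.

Products: the epoxide `N#C[C@H]1O[C@@H]1Cl` for the chloro member and the epoxide `N#C[C@H]1O[C@@H]1C(F)(F)F` for the trifluoromethyl member, each with trifluoroacetic acid `O=C(O)C(F)(F)F`. An epoxide is a three-membered ring of two carbons and one oxygen.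

Both media use one set of geometries, optimised in the gas phase; electronic energy and the level B3LYP-D3(BJ)/def2-SVP apply to every barrier here; no lower barrier is named where the two lie within 1.0 kcal/mol; a barrier means, for both members, the height above the separated molecules.

The barriers in the gas phase are 17.2 kcal/mol for the chloro member and 15.2 kcal/mol for the trifluoromethyl member; the gap is 2.0 kcal/mol, and the lower barrier is the trifluoromethyl member's.

The chloro member's barrier stands at 15.0 kcal/mol and the trifluoromethyl member's at 14.8 kcal/mol in a conductor-like polarizable continuum model of acetonitrile: 0.2 kcal/mol apart, and so too close to call.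

The barriers move by -2.2 kcal/mol for the chloro member and by -0.4 kcal/mol for the trifluoromethyl member between the gas phase and the conductor-like model of acetonitrile; the trifluoromethyl member's barrier less the chloro member's makes a gap of -2.0 kcal/mol before the change and of -0.2 kcal/mol after, a move of 1.8 kcal/mol.

Over 539 counted pairs, made of 397 reactions of this class, 1.7 kcal/mol is the median size of a barrier's move and 0.5 kcal/mol that of a gap's; eight of ten gaps move by 1.3 kcal/mol or less; the order that is called in the gas phase, in 380 pairs, stands in the conductor-like model of acetonitrile in 320, is turned round in 3 and is too close to call in 57; this pair is one of those counted.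

As for a further pair of this class, the gap in the gas phase carries over to the conductor-like model of acetonitrile as it is, within 1.3 kcal/mol in eight cases of ten; a single barrier is another matter: its median move, 1.7 kcal/mol, is at least twice the gap's, 0.5 kcal/mol; none of these numbers says how accurate the continuum model is.

Here the gap moves by 1.8 kcal/mol, which is beyond the allowance of 1.3 kcal/mol; the pair's order, called in the gas phase, comes too close to call in the conductor-like model of acetonitrile.

How often such an estimate holds was counted on some computed cases of the class; for further cases it may hold less often.

With the geometries unchanged, a better level, ωB97M-V/def2-TZVP, gives gas-phase barriers of 29.1 kcal/mol for the chloro member and 29.1 kcal/mol for the trifluoromethyl member. By those values the two barriers are too close to rank. In acetonitrile, by the same solvent shifts as above, they become 26.9 kcal/mol for the chloro member and 28.7 kcal/mol for the trifluoromethyl member, so there the chloro member has the lower barrier.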